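The bonds to be made and broken are read from the labelled reaction `C/[N+:4]([CH2-:7])=[CH:6]/[C:2](C)=O.CO[CH:9]=[CH2:3]>>CO[C@@H:9]1[CH2:7][N:4](C)[C@H:6]([C:2](C)=O)[CH2:3]1`. The step drawn here, read from left to right, is a 1,3-dipolar cycloaddition of an azomethine ylide to an alkene. Two bonds form, C6-C3 and C7-C9, and the double bonds C3-C9 and N4-C6 drop to single bonds. The ylide is a chain of three atoms: C7, N4 and C6. Its middle atom, N4, carries the formal positive charge and a methyl group and is doubly bonded to C6, while C7 is a methylene end with the formal negative charge. C6 bears one hydrogen and an acetyl group, attached through the carbonyl carbon C2. The alkene is methyl vinyl ether: C9 bears the methoxy group and one hydrogen, and C3 is the methylene end. The product has a new five-membered ring, a pyrrolidine running N4, C6, C3, C9, C7, with a neutral nitrogen bearing the methyl group and no formal charges. In this ring C6 bears the acetyl group and one hydrogen, C9 the methoxy group and one hydrogen, and C3 and C7 are methylene groups; C6 and C9 are stereocentres as drawn. On geometries from B3LYP-D3(BJ)/def2-SVP throughout: electronic energies in the gas phase, with barriers from the separated molecules. The barrier of this step: 14.6 kcal/mol at B3LYP/def2-SVP; 5.2 kcal/mol at B3LYP-D3(BJ)/def2-SVP; the move, -9.4 kcal/mol. In its class the 170 steps computed alike have a median move of -9.2 kcal/mol; between -10.6 kcal/mol and -7.5 kcal/mol fall eight of ten moves: this step lies inside that span. Take the barrier at B3LYP/def2-SVP of a next step computed alike and add the median of its class; the barrier at B3LYP-D3(BJ)/def2-SVP should lie within 1.7 kcal/mol of that: of the steps counted, eight of ten or more bear that out. By themselves this step's two barriers differ by 9.4 kcal/mol; the median puts the sum at 5.4 kcal/mol, a distance of 0.2 kcal/mol: within the allowance. This step belongs to the 170 steps counted.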